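`C[C@H:8]1C[O:3][CH2:1][O:4]1`

The ring of atoms in which the bonds change exists at the saddle point and has four members: C8, O3, C1 and O4, in that order around it. Here is the step as drawn: `C[C@H:8]1C[O:3][CH2:1][O:4]1>>C[C@H:8]1C[O:3]1.[O:4]=[CH2:1]`. In this step, as in every member of its class, a carbon-oxygen bond forms, two carbon-oxygen bonds break and a carbon-oxygen single bond becomes a double bond; the members are steps that start from one molecule, all from two public data sets and recomputed here. Of a structure only the changing bonds, and which of them have an atom in common, decide on membership; 10 non-hydrogen atoms is the largest member's size.

Now the atoms, for my own later use. The reactant `C[C@H:8]1C[O:3][CH2:1][O:4]1` is a methyl-bearing dioxolane, a saturated ring of five atoms as drawn: C8, an unlabelled methylene, O3, C1 and O4. C8 is a stereocentre; beyond its two ring neighbours it carries a methyl group and one hydrogen. C1 is a methylene with two hydrogens, sitting between the two ring oxygens. O3 is bonded to C1 and the unlabelled methylene, and O4 to C1 and C8. Nothing carries a formal charge.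

The bond changes, by label: C8-O4 breaks. O3-C1 breaks too. C8-O3 forms. C1-O4 rises to a double bond. One molecule gives two. New in `C[C@H:8]1C[O:3]1`, a methyloxirane, is the three-membered ring of C8, O3 and the unlabelled methylene. The other product, `[CH2:1]=[O:4]`, is formaldehyde, in which C1 now bears its two hydrogens and a double bond to O4.

The two barriers told here count from the minimum at the reactant end of the path; in this class one molecule passes through the saddle point; all at B3LYP-D3(BJ)/def2-SVP in the gas phase, the geometries and harmonic frequencies too. Zero-point energy is what a molecule's vibrations keep at absolute zero; a barrier takes in its change from starting point to saddle point. For this step the calculation gives 79.8 kcal/mol in electronic energy and 75.7 kcal/mol with zero-point energy: its correction is -4.1 kcal/mol. Over 110 counted steps of the class: a median correction of -2.7 kcal/mol, -3.4 kcal/mol to -1.6 kcal/mol for four in five; this step's correction lies under that range. With only the electronic barrier of a further step in hand: take off 2.7 kcal/mol, keep 1.1 kcal/mol as margin; at least four of five counted steps lay inside. Here: 77.1 kcal/mol with the median correction, 75.7 kcal/mol by the calculation: 1.4 kcal/mol apart, outside the margin.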